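`N#C[C:2](C#N)=[CH:3][CH2:7][N:5]=[N+:4]=[N-:9]`

How does the barrier of this rearrangement change when the two cyano groups on C2 are replaced by two acetoxymethyl groups?

Start with what both reactions share, which is the reacting skeleton. Here is the cyano case as drawn: `N#C[C:2](C#N)=[CH:3][CH2:7][N:5]=[N+:4]=[N-:9]>>N#C[C:2](C#N)([CH:3]=[CH2:7])[N:9]=[N+:4]=[N-:5]`. A chain of three nitrogens, N5, N4 and N9, is bound to C7 through N5. A chain of three carbons, C2, C3 and C7, carries a double bond between C2 and C3. In the step, N9-C2 forms and N5-C7 breaks. C3-C2 drops to a single bond and C7-C3 rises to a double bond.

What differs is the pair of groups on C2. The cyano member starts from `N#C[C:2](C#N)=[CH:3][CH2:7][N:5]=[N+:4]=[N-:9]`, and the acetoxymethyl member starts from `CC(=O)OC[C:2](=[CH:3][CH2:7][N:5]=[N+:4]=[N-:9])COC(C)=O`. These groups sit directly on an atom that gains a bond, and the atom that loses a bond, C7, lies two carbons away. How high is the barrier in each member? What happens at C2, and what happens at C7? Where does each step end?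

Energies come in here: barriers are counted from the reactant at its lowest located minimum; unless something else is named they are given in electronic energy, in the gas phase, at ωB97M-V/def2-TZVP//B3LYP-D3(BJ)/def2-SVP. In the calculation, going from the cyano member to the acetoxymethyl member lowers the barrier in electronic energy above the reactant at its lowest located minimum at ωB97M-V/def2-TZVP//B3LYP-D3(BJ)/def2-SVP in the gas phase by 8.9 kcal/mol, from 35.2 kcal/mol to 26.3 kcal/mol.

Now for the two transition states, and charges are IAO charges and bond orders are Wiberg bond orders in the IAO basis, at B3LYP-D3(BJ)/def2-SVP. To place them on the path: the transition state is central in both members. The groups stand on C2. Begin with the bond that forms there, N9-C2. The two members are about the same in the N9-C2 distance and the charge on C7, all at the transition state.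

Turn then to the bond that breaks at the other end of the carbon chain. N5-C7 at the transition state of the cyano member, 2.29 Å, is longer than that bond at the transition state of the acetoxymethyl member, 2.16 Å. Within the cyano member, N5-C7 at the transition state of the cyano member, 2.29 Å, is longer than N9-C2, 2.08 Å. Within the acetoxymethyl member, N5-C7 at the transition state of the acetoxymethyl member, 2.16 Å, is longer than N9-C2, 2.10 Å, and N5-C7 is further along than N9-C2 at the transition state of the acetoxymethyl member.

What about the charges on the reacting atoms? At the carbon carrying the groups, the charge on C2 at the transition state of the cyano member, 0.03 e, is more negative than that at the transition state of the acetoxymethyl member, 0.09 e. On the two end nitrogens, the charge on N9 at the transition state of the cyano member, -0.27 e, is more positive than that at the transition state of the acetoxymethyl member, -0.33 e, and the charge on N5 at the transition state of the acetoxymethyl member, -0.27 e, is more negative than that at the transition state of the cyano member, -0.23 e.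

The steps end in `[CH2:7]=[CH:3][C:2](C#N)(C#N)[N:9]=[N+:4]=[N-:5]` and `[CH2:7]=[CH:3][C:2](COC(C)=O)(COC(C)=O)[N:9]=[N+:4]=[N-:5]`, each with the nitrogen chain now on C2 and a double bond at the end of the carbon chain. Comparing the two ends, the calculation has the reaction energy in electronic energy between the reactant and the product, each at its lowest located minimum at ωB97M-V/def2-TZVP//B3LYP-D3(BJ)/def2-SVP in the gas phase for the cyano member, 11.2 kcal/mol, is higher than that for the acetoxymethyl member, -1.7 kcal/mol.

Does the barrier go along with the N5-C7 distance at the transition state?

In this pair the lower barrier in electronic energy above the reactant at its lowest located minimum at ωB97M-V/def2-TZVP//B3LYP-D3(BJ)/def2-SVP in the gas phase goes with the shorter N5-C7 distance at the transition state.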